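Notes to self, one saddle point, several levels. Bonds to make and break in `Cl[c:6]1nc[cH:9][n:2][n:8]1.C1COC(C[C:3]#[CH:5])O1>>Cl[c:6]1nc[cH:9][c:3](CC2OCCO2)[cH:5]1.[N:2]#[N:8]`: C6-C5 and C9-C3 form, C6-N8 and N2-C9 break.

Reading the structures: `Cl[c:6]1nc[cH:9][n:2][n:8]1` is a six-membered ring with chlorine on C6. N8 and N2 stand next to each other in that ring, with N8 bonded to C6 and N2 bonded to C9. `[CH:5]#[C:3]CC1OCCO1` brings the alkyne carbons C3 and C5. C5 carries hydrogen, and C3 carries a methylene that leads to a five-membered ring with two oxygens. The alkyne bridges the ring across C6 and C9, with C5 going to C6 and C3 going to C9. N2 and N8 stay bonded to each other and leave the ring as `[N:2]#[N:8]`. The ring left behind in `Cl[c:6]1[cH:5][c:3](CC2OCCO2)[cH:9]cn1` is again six-membered, now with one nitrogen, and C5 and C3 stand in the places of N8 and N2.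

The step drawn here, read from left to right, is a Diels-Alder reaction of a triazine or pyridazine with an alkyne in which dinitrogen leaves in the same kinetic step. From the saddle point the path followed at this level leads down to the aromatic ring and dinitrogen and passes the bicyclic adduct's geometry without stopping at a minimum.

The saddle point and the minima on both sides were optimised at B3LYP-D3(BJ)/def2-SVP, and every other level here is a single point on those structures. Two things stay open. How high is this saddle point above the separated molecules, and how far does that number differ from level to level? What does the reaction energy do across the same levels?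

Conventions for these notes: here the level is B3LYP-D3(BJ)/def2-SVP in the gas phase, energies are told in electronic energy and a barrier is measured from the separated molecules, save where something else is named.

Shifts come ahead of the barriers. Swap the basis set alone: from B3LYP-D3(BJ)/def2-SVP to B3LYP-D3(BJ)/6-31G(d)//B3LYP-D3(BJ)/def2-SVP the barrier, counted from the separated molecules, moves by 0.9 kcal/mol: the two values count as about the same; both barriers are in electronic energy in the gas phase. Keep that basis set and take another functional: from B3LYP-D3(BJ)/def2-SVP to M06-2X/6-31G(d)//B3LYP-D3(BJ)/def2-SVP the barrier, counted from the separated molecules, moves by 0.7 kcal/mol: the two values count as about the same; both barriers are in electronic energy in the gas phase. Now a third functional, on the basis set of the geometry's own level: from B3LYP-D3(BJ)/def2-SVP to ωB97X-D/def2-SVP//B3LYP-D3(BJ)/def2-SVP the barrier, counted from the separated molecules, rises by 3.6 kcal/mol; both barriers are in electronic energy in the gas phase.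

Now the barriers themselves, starting from the level of the geometry. The calculation gives a 15.3 kcal/mol barrier in electronic energy above the separated molecules at B3LYP-D3(BJ)/def2-SVP in the gas phase. With the basis set swapped, the saddle point stands at a 14.4 kcal/mol barrier in electronic energy above the separated molecules at B3LYP-D3(BJ)/6-31G(d)//B3LYP-D3(BJ)/def2-SVP in the gas phase. The next functional gives a 16.0 kcal/mol barrier in electronic energy above the separated molecules at M06-2X/6-31G(d)//B3LYP-D3(BJ)/def2-SVP in the gas phase. The third functional closes the row with an 18.9 kcal/mol barrier in electronic energy above the separated molecules at ωB97X-D/def2-SVP//B3LYP-D3(BJ)/def2-SVP in the gas phase.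

And the whole step, from the separated reactants to the separated products? The level of the geometry has a reaction energy of -104.5 kcal/mol in electronic energy between the separate, relaxed molecules of the two sides at B3LYP-D3(BJ)/def2-SVP in the gas phase. The swapped basis set comes with a reaction energy of -105.0 kcal/mol in electronic energy between the separate, relaxed molecules of the two sides at B3LYP-D3(BJ)/6-31G(d)//B3LYP-D3(BJ)/def2-SVP in the gas phase. Next in the row stands a reaction energy of -106.5 kcal/mol in electronic energy between the separate, relaxed molecules of the two sides at M06-2X/6-31G(d)//B3LYP-D3(BJ)/def2-SVP in the gas phase. The row ends with a reaction energy of -106.8 kcal/mol in electronic energy between the separate, relaxed molecules of the two sides at ωB97X-D/def2-SVP//B3LYP-D3(BJ)/def2-SVP in the gas phase.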